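The bonds to be made in `C[C:2]#[N+:7][N-:1]c1ccc(F)cc1.CS(=O)(=O)[C:8]#[N:9]>>CS(=O)(=O)[c:8]1[n:1](-c2ccc(F)cc2)[n:7][c:2](C)[n:9]1` are C2-N9 and N1-C8, and none has to break. The step drawn here, read from left to right, is a 1,3-dipolar cycloaddition of a nitrile imine to a cyano group. Partner A is `C[C:2]#[N+:7][N-:1]c1ccc(F)cc1`, which bears N1, C2 and N7, and partner B is `CS(=O)(=O)[C:8]#[N:9]`, which bears C8 and N9. N1 carries the fluorophenyl ring, C2 carries a methyl group, and C8 carries the methylsulfonyl group. N7 is bonded to both N1 and C2 in partner A and stays bonded to both in the product. The product holds a five-membered ring of three nitrogen atoms and two carbon atoms. C2-N7 and N9-C8 are drawn as triple bonds in the partners and as ring bonds in the product. Which partner gives electrons to the other? Do the two new bonds grow in a single event, or does an intermediate lie between the ends of the path? What does the transition state look like, and how high is the barrier?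

Electron flow can be approached through the frontier orbitals. The calculation places the HOMO of partner A at -5.4 eV at B3LYP-D3(BJ)/def2-SVP and the LUMO of partner B at -1.3 eV at B3LYP-D3(BJ)/def2-SVP. The gap from the HOMO of partner B to the LUMO of partner A at B3LYP-D3(BJ)/def2-SVP, 8.2 eV, is larger than the gap from the HOMO of partner A to the LUMO of partner B at B3LYP-D3(BJ)/def2-SVP, 4.1 eV. Electron flow at the saddle point itself is read from charges. The charges are IAO charges and the bond orders are of Wiberg's kind, in the IAO basis, at B3LYP-D3(BJ)/def2-SVP. Partner A has given up 0.19 e of charge at the transition state, and partner B has taken up 0.19 e of charge at the transition state. The terminal nitrogen of partner A shows -0.28 e on N1 at the reactant end of the path and -0.22 e on N1 at the transition state. The nitrogen of partner B shows -0.20 e on N9 at the reactant end of the path and -0.28 e on N9 at the transition state.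

Next comes the geometry of that point. The saddle point shows lengths of 2.36 Å for C2-N9 and 2.19 Å for N1-C8. For the finished ring, the calculation has C2-N9 measuring 1.37 Å at the product end of the path and N1-C8 measuring 1.36 Å. How far have the new bonds come? C2-N9 stands at 12% of its change in bond order at the transition state, and N1-C8 stands at 17% of its change in bond order. The two forming bonds have made 15% of their change in bond order on average, and the saddle point is early. The two drawn triple bonds show a C2-N7 bond order of 2.20 at the transition state and an N9-C8 bond order of 2.63. As for the timing, along the path the bonds change in one stage, and along the path N1-C8 and C2-N9 change together.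

How high is the climb to this saddle point? Unless something else is named, barriers are counted from the complex of the two partners and given in enthalpy, in the gas phase, at ωB97M-V/def2-TZVP//B3LYP-D3(BJ)/def2-SVP. The calculation gives a barrier that comes to 4.0 kcal/mol above the complex of the two partners, in enthalpy at ωB97M-V/def2-TZVP//B3LYP-D3(BJ)/def2-SVP in the gas phase. The step closes with a -82.7 kcal/mol reaction energy between the minima at the two ends of the path, in enthalpy at ωB97M-V/def2-TZVP//B3LYP-D3(BJ)/def2-SVP in the gas phase.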